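Which bonds have to be made and broken here? You read that off the reaction as drawn, `FC(F)c1cc[c:2]([N:3]=[N+:4]=[N-:5])[n:6]c1>>FC(F)c1cc[c:2]2[n:3][n:4][n:5][n:6]2c1`. As drawn, from left to right, this step is an azide-tetrazole ring closure. One bond has to be made, N6-N5, and as drawn no bond has to be broken. What do you have on the left? An azidopyridine: a six-membered ring with one ring nitrogen, carrying an azide chain and a difluoromethyl group. The ring nitrogen is N6, and the chain N3, N4, N5 is bonded through N3 to C2, the ring neighbour of N6. The difluoromethyl group stands on the ring carbon opposite C2. What charges are drawn on the chain? N4 carries a formal plus charge and N5, the free end of the chain, a formal minus charge. And what do you have on the right? A product with no formal charges as drawn: a five-membered ring of four nitrogens and one carbon, fused to the six-membered ring. The new ring runs C2, N3, N4, N5, N6, and C2 and N6 belong to both rings. What happens at N3? C2-N3, drawn single on the left, gains double-bond character on the right. Electronic energies in the gas phase are used throughout; one set of geometries, optimised at B3LYP-D3(BJ)/def2-SVP, serves both levels; by reaction energy is meant the difference between the reactant and the product, each at its lowest located minimum. At B3LYP/def2-SVP this step's reaction energy is 2.8 kcal/mol; at B3LYP-D3(BJ)/def2-SVP it is 2.1 kcal/mol, a shift of -0.7 kcal/mol. For this class (401 counted steps), shifts run from -1.2 kcal/mol to -0.3 kcal/mol in eight cases of ten, with a median of -0.8 kcal/mol; this step, one of those counted, lies inside that span. For a further step of this class, take 0.8 kcal/mol off its reaction energy at B3LYP/def2-SVP to estimate the one at B3LYP-D3(BJ)/def2-SVP, usually to within 0.5 kcal/mol (how far the span above reaches from its median); it is the shift's spread that the margin measures: how near either level comes to the true value is another matter. For this step the rule yields 2.8 kcal/mol less 0.8 kcal/mol, that is 2.0 kcal/mol; at B3LYP-D3(BJ)/def2-SVP the calculation gives 2.1 kcal/mol; the difference, 0.1 kcal/mol, is inside the margin.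

How often such an estimate holds was counted on some computed cases of the class; for further cases it may hold less often.

B3LYP-D3(BJ)/def2-SVP puts this step's reaction energy too high: on the same geometries ωB97M-V/def2-TZVP gives -3.7 kcal/mol. In electronic energy the step is therefore downhill, not uphill.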